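Notes to self on the loss of hydrogen peroxide from `CCOC(C)OO`. What the forecaster could see: the drawn structures, the list of bonds that change, and the method and medium that had been chosen. What it could not see: any length, any bond order, any energy from the calculation. Everything in the next two paragraphs is reading and reasoning from the drawing alone.

The labelled reaction is `C[CH2:1]O[CH:6](C)[O:5]O>>C[CH:1]1O[CH:6]1C.O[OH:5]`. In the reactant, C1 is the methylene carbon of the ethyl group, and it carries H1. An ether oxygen joins C1 to C6. C6 carries a methyl group and the hydroperoxy group, which is attached through O5. Between reactant and products, two bonds break and two bonds form. C1-H1 breaks and C6-O5 breaks. C6-C1 forms, and O5-H1 forms. The products are the three-membered cyclic ether `C[CH:1]1O[CH:6]1C` and hydrogen peroxide, `O[OH:5]`. The reacting atoms C1, H1, O5 and C6 form a ring of four atoms at the transition state.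

Now the forecast. The forecaster reasoned that a closed-shell transition state would have to look like a cation at C6 paired with a hydroperoxide anion. It reasoned that the lone pair of the ether oxygen should help the bond from C6 to O5 to ionise, and that the methyl group on C6 should add support. The departing anion was expected to act as a base toward H1. The forecaster argued that charge separation without a solvent would be costly, and that removing a proton from an unactivated carbon next to oxygen should be hard. From these two costs it expected a high barrier. For the geometry, the forecaster thought that the bond from C6 to O5 should be almost completely broken at the transition state, because it pictured ionisation as the leading event. The bond from C1 to H1 was expected to be substantially stretched, with the hydrogen in flight toward O5. The forecaster concluded that the transition state should be late, since it judged the step to be energy-consuming and the heavy-atom bond to be largely cleaved.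

Bond orders (Wiberg, IAO basis) and IAO charges are ours, at B3LYP-D3(BJ)/def2-SVP on the geometries of the RGD1 data set. The saddle point and the energies are that set's own: electronic energies at B3LYP-D3/TZVP in the gas phase, each side as the set optimised it, each molecule on its own. The set assigned the saddle point to this reaction with a trained classifier, and it reports no path followed from it at a DFT level.

I take the geometry of the saddle point before anything else, one breaking bond at a time. The optimised structure has C1-H1 at 1.29 Å at the transition state. On that bond to hydrogen: the forecast of 1.35 Å for C1-H1 was 0.06 Å too long, which counts as a hit. The other breaking bond is the one between carbon and the hydroperoxy oxygen, and the same structure shows C6-O5 at 2.66 Å. The forecast of 2.30 Å for C6-O5 was 0.36 Å too short. For completeness, the two forming bonds come out as C6-C1 at 2.01 Å and O5-H1 at 1.35 Å.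

Bond orders next, as a second view of the same picture. For the breaking pair, the bond order of C6-O5 at the transition state, 0.19, is smaller than that of C1-H1, 0.55. For the forming pair, the bond order of O5-H1 at the transition state, 0.32, is larger than that of C6-C1, 0.26. Expressed as shares of each bond's whole change: C6-O5 has made 80% of its change in bond order at the transition state, and C1-H1 has made 42% of its change in bond order. The forming bonds in the same terms: C6-C1 has made 27% of its change in bond order, and O5-H1 has made 37% of its change in bond order. Worth noting for later that C6-O5 is further along than C6-C1 at the transition state. Over the whole set, the four forming and breaking bonds have made 46% of their change in bond order on average at the transition state. As to where the saddle point sits between the two sides, the blind forecast that the transition state would be late does not hold: the transition state is central.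

Energies to finish. The calculation finds a reaction energy that comes to 27.1 kcal/mol. The back reaction has a reverse barrier above the separate products that comes to 57.5 kcal/mol. In the forward direction there is an 84.6 kcal/mol barrier above the reactant. On this height, the blind forecast of 75.0 kcal/mol for the barrier was 9.6 kcal/mol too low.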